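`CC(C)(C1CCC1)[S@H+:9][SiH2-:5]`

I have one bond to make, Si5-H9, and one bond to break, S9-H9, in `CC(C)(C1CCC1)[S@H+:9][SiH2-:5]>>CC(C)(C1CCC1)[S:9][SiH3:5]`. The step drawn here, read from left to right, is a shift of a hydrogen from sulfur to silicon in the Lewis adduct of a silylene with a single thiol molecule, the second half of the insertion into the S-H bond, computed in the gas phase.

I read the left side atom by atom. S9 carries H9, Si5 and a quaternary carbon. That carbon bears two methyl groups and a four-membered carbon ring. S9 has a formal plus charge. Si5 has a formal minus charge and two hydrogens of its own. Now the right side. S9 has lost H9 and Si5 holds three hydrogens, the former H9 among them. Both formal charges are gone. Si5 and S9 are bonded on both sides of the arrow, so H9 moves between two neighbours. The carbon framework stays as drawn.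

That settles what changes. Now the energy. The saddle point and the minima on both sides were optimised at B3LYP-D3(BJ)/def2-SVP. Each other level is a single point on those geometries. So I have two open questions. How high is the saddle point that H9 has to pass? And how much does that number differ from level to level?

I fix the ground rules now. The level is B3LYP-D3(BJ)/def2-SVP in the gas phase, the energies are given in electronic energy and a barrier is counted from the reactant at its lowest located minimum, unless something else is named.

I want the shifts before the barriers, and I take the three other levels in turn. I begin with PBE0-D3(BJ)/def2-SVP. In electronic energy in the gas phase, the change from B3LYP-D3(BJ)/def2-SVP to PBE0-D3(BJ)/def2-SVP//B3LYP-D3(BJ)/def2-SVP moves the barrier, counted from the reactant at its lowest located minimum, by 0.5 kcal/mol: the two values count as about the same. I note that and move on to ωB97X-D/def2-SVP. In electronic energy in the gas phase, the change from B3LYP-D3(BJ)/def2-SVP to ωB97X-D/def2-SVP//B3LYP-D3(BJ)/def2-SVP raises the barrier, counted from the reactant at its lowest located minimum, by 1.6 kcal/mol. One level remains, and its basis set differs too. In electronic energy in the gas phase, the change from B3LYP-D3(BJ)/def2-SVP to M06-2X/def2-TZVP//B3LYP-D3(BJ)/def2-SVP raises the barrier, counted from the reactant at its lowest located minimum, by 2.7 kcal/mol.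

Now the barriers themselves, starting at the geometry's own level and then in the same order. To pass from S9 to Si5, H9 faces a barrier of 18.1 kcal/mol above the reactant at its lowest located minimum, in electronic energy at B3LYP-D3(BJ)/def2-SVP in the gas phase. The next entry on my page is a barrier of 17.6 kcal/mol above the reactant at its lowest located minimum, in electronic energy at PBE0-D3(BJ)/def2-SVP//B3LYP-D3(BJ)/def2-SVP in the gas phase. Then I write down a barrier of 19.7 kcal/mol above the reactant at its lowest located minimum, in electronic energy at ωB97X-D/def2-SVP//B3LYP-D3(BJ)/def2-SVP in the gas phase. The last one I note is a barrier of 20.8 kcal/mol above the reactant at its lowest located minimum, in electronic energy at M06-2X/def2-TZVP//B3LYP-D3(BJ)/def2-SVP in the gas phase.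

One question is left. How far apart do the two ends of the step lie? I go through the levels once again, in the same order. The calculation gives a -41.0 kcal/mol reaction energy between the reactant and the product, each at its lowest located minimum, in electronic energy at B3LYP-D3(BJ)/def2-SVP in the gas phase. Beside it I place a -41.8 kcal/mol reaction energy between the reactant and the product, each at its lowest located minimum, in electronic energy at PBE0-D3(BJ)/def2-SVP//B3LYP-D3(BJ)/def2-SVP in the gas phase. Then comes a -43.5 kcal/mol reaction energy between the reactant and the product, each at its lowest located minimum, in electronic energy at ωB97X-D/def2-SVP//B3LYP-D3(BJ)/def2-SVP in the gas phase. I finish with a -43.3 kcal/mol reaction energy between the reactant and the product, each at its lowest located minimum, in electronic energy at M06-2X/def2-TZVP//B3LYP-D3(BJ)/def2-SVP in the gas phase.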